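Take this step with me: `CC(=O)[C:5]#[N+:8][S-:6].C/[CH:9]=[N:7]/c1ccc(Cl)cc1>>CC(=O)[C:5]1=[N:8][S:6][N:7](c2ccc(Cl)cc2)[C@@H:9]1C`. What has to happen here? Two bonds have to be made, C5-C9 and S6-N7, and no bond is drawn as breaking. C9-N7 drops to a single bond. C5-N8 is drawn triple on the left and double on the right. The formal charges on N8 and S6 are gone on the right. Read the right-hand side and you find a five-membered ring of C5, N8, S6, N7 and C9, with the acetyl group on C5, the methyl group on C9 and the chlorophenyl group on N7. As drawn, from left to right, this step is a 1,3-dipolar cycloaddition of a nitrile sulfide to an imine. This way round is one of two ways in which these two partners could add; calculation alone does not settle which way such partners take in an experiment.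

Where do the energies of this step come from? The saddle point and the minima on both sides were optimised at B3LYP-D3(BJ)/def2-SVP, and every other level you meet here is a single point on those structures. Notice what stays fixed from here on: the positions of the atoms. Only the level of the energy changes. Two questions are open for you. How high is the barrier, and how far does that number differ from one level to the next?

Energies are given in electronic energy at B3LYP-D3(BJ)/def2-SVP in the gas phase and a barrier is counted from the separated molecules, unless something else is named. At the level of the geometry itself, the calculation gives a barrier of 4.2 kcal/mol in electronic energy above the separated molecules at B3LYP-D3(BJ)/def2-SVP in the gas phase. And what separates the two sides of the equation? For that you have a reaction energy of -32.0 kcal/mol in electronic energy between the separate, relaxed molecules of the two sides at B3LYP-D3(BJ)/def2-SVP in the gas phase.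

Now hold the structures still and change the level. What becomes of the barrier? The next single point yields a barrier of 7.0 kcal/mol in electronic energy above the separated molecules at PBE0-D3(BJ)/def2-TZVP//B3LYP-D3(BJ)/def2-SVP in the gas phase. Set that against the starting number: with B3LYP-D3(BJ)/def2-SVP as the reference, PBE0-D3(BJ)/def2-TZVP//B3LYP-D3(BJ)/def2-SVP gives a barrier, counted from the separated molecules, that is 2.8 kcal/mol higher, in electronic energy in the gas phase. For the two sides of the equation, the same single points yield a reaction energy of -39.2 kcal/mol in electronic energy between the separate, relaxed molecules of the two sides at PBE0-D3(BJ)/def2-TZVP//B3LYP-D3(BJ)/def2-SVP in the gas phase.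

Which level is left? One more functional and its single points, on those same structures. Here the step has a barrier of 12.4 kcal/mol in electronic energy above the separated molecules at ωB97M-V/def2-TZVP//B3LYP-D3(BJ)/def2-SVP in the gas phase. Again, set it against the starting number: with B3LYP-D3(BJ)/def2-SVP as the reference, ωB97M-V/def2-TZVP//B3LYP-D3(BJ)/def2-SVP gives a barrier, counted from the separated molecules, that is 8.2 kcal/mol higher, in electronic energy in the gas phase. The two sides of the equation then stand at a reaction energy of -40.4 kcal/mol in electronic energy between the separate, relaxed molecules of the two sides at ωB97M-V/def2-TZVP//B3LYP-D3(BJ)/def2-SVP in the gas phase.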